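Which bonds have to be made and broken in `C[C:1]#[N+:9][CH2-:5].CC(=O)[C:2](C)=[CH2:7]>>CC(=O)[C@:2]1(C)[CH2:5][N:9]=[C:1](C)[CH2:7]1`, given that C1-C7 and C5-C2 are the new ones, and what is each molecule?

The step drawn here, read from left to right, is a 1,3-dipolar cycloaddition of a nitrile ylide to an alkene.

Let us take the left side atom by atom. In the nitrile ylide, C5 is a methylene end with a negative formal charge, and it is bound to N9, which has a positive formal charge. N9 has a triple bond to C1, and C1 bears a methyl group. The alkene partner is a ketone: C7 is a terminal methylene carbon with a double bond to C2, and C2 carries a methyl group and the acetyl group. On the right stands one neutral molecule, a five-membered ring of C2, C5, N9, C1 and C7. The new bond C1-C7 joins the methyl-bearing carbon of the ylide to the methylene end of the alkene. The new bond C5-C2 joins the methylene end of the ylide to the carbon with the acetyl group. Nothing has to be broken outright: no pair of atoms bonded on the left is unbonded on the right. C7-C2 drops to a single bond, and the carbon-nitrogen triple bond of the ylide becomes a double bond in the ring. C2 has four carbon neighbours in the product and is drawn with a defined configuration.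

The comparison is of electronic energies in the gas phase; the two levels differ in how the energy is computed, not in the structures: the geometries are those of B3LYP-D3(BJ)/def2-SVP; a reaction energy is the difference between the separate, relaxed molecules of the two sides.

The reaction energy of this step is -60.9 kcal/mol at B3LYP/def2-SVP, -68.7 kcal/mol at B3LYP-D3(BJ)/def2-SVP: the reaction energy shifts by -7.8 kcal/mol.

In this class, with 262 steps counted, the shift has a median of -7.4 kcal/mol, eight of ten from -9.0 kcal/mol to -6.1 kcal/mol; this step, one of those counted, lies inside that span.

Given a further step of the class, take 7.4 kcal/mol off the value at B3LYP/def2-SVP, and the result estimates that step's reaction energy at B3LYP-D3(BJ)/def2-SVP, give or take 1.6 kcal/mol, as far as that span reaches from the median; the margin is on the shift between the two levels alone, not on how accurate either level is.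

For this step the rule yields -60.9 kcal/mol less 7.4 kcal/mol, that is -68.3 kcal/mol; the value computed at B3LYP-D3(BJ)/def2-SVP is -68.7 kcal/mol; the difference, 0.4 kcal/mol, is inside the margin. B3LYP-D3(BJ)/def2-SVP puts this step's reaction energy too high: on the same geometries ωB97M-V/def2-TZVP gives -76.1 kcal/mol.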